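Let us start at the board with what the drawing gives us. In `C[C:5](C)=[O+:1][O-:7]` the carbon C5 carries two methyl groups and is doubly bonded to O1. O1 bears a formal positive charge and is singly bonded to O7, the terminal oxygen, which bears a formal negative charge. In `C[SH:3]` the sulfur S3 carries one methyl group and the hydrogen H3, and that molecule has no formal charges. Written out in full, the step we want to think through is `C[C:5](C)=[O+:1][O-:7].C[SH:3]>>C[C:5](C)([O:1][OH:7])[S:3]C`.

As drawn, from left to right, this step is an addition of the S-H bond of a single thiol molecule across a carbonyl oxide, computed in the gas phase.

Now we read across the arrow. C5-S3 forms, O7-H3 forms, and S3-H3 breaks. C5-O1 drops to a single bond. On the right of the arrow, in `C[C:5](C)([O:1][OH:7])[S:3]C`, C5 holds four substituents: the two methyl groups, S3 with its methyl group, and O1. O1 and O7 stay joined, O7 now ends in H3, and the formal charges of the left side are gone. Two atoms of the thiol, S3 and H3, have to find new partners in the carbonyl oxide, C5 and O7.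

We fix the terms for our numbers now. The setting, unless another is named: electronic energy, B3LYP-D3(BJ)/def2-SVP, the gas phase, with a barrier measured from the complex of the two partners. Bond orders are Wiberg bond orders in the IAO basis and charges are IAO charges.

Where on the path does the transition state lie? The transition state comes at 29% of the stretch of the path in which the bonds change. At that place we look at the distances from S3 to C5, from O7 to H3 and from S3 to H3: 29% into the stretch of the path in which the bonds change, the electronic energy at B3LYP-D3(BJ)/def2-SVP in the gas phase stands at 2.8 kcal/mol above the complex of the two partners; C5-S3 is 2.66 Å long (bond order 0.24), O7-H3 is 1.54 Å long (0.23), S3-H3 is 1.46 Å long (0.73).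

How far have the three bonds come there, counted in bond order? The three forming and breaking bonds have made 23% of their change in bond order at the transition state, on average: by that measure (under 40% early, over 60% late) it is early; where it lies on the way, in per cent of the stretch, is another measure.

How high is the climb to the transition state? The calculation gives a barrier of 2.8 kcal/mol at B3LYP-D3(BJ)/def2-SVP in the gas phase, in electronic energy, above the complex of the two partners. Beside it stands a barrier of 5.1 kcal/mol at ωB97M-V/def2-TZVP//B3LYP-D3(BJ)/def2-SVP in the gas phase, in electronic energy, above the complex of the two partners.

Which of O7-H3 and S3-H3 has come further at the transition state? O7-H3 and S3-H3 are about equally far along at the transition state. And along the path, do these two change one after the other? Along the path O7-H3 and S3-H3 change together. The path has a single stage.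

We go on to C5-S3, O7-H3 and S3-H3 once more: 74% into the stretch of the path in which the bonds change, the electronic energy at B3LYP-D3(BJ)/def2-SVP in the gas phase stands at 17.3 kcal/mol below the complex of the two partners; C5-S3 is 2.26 Å long (bond order 0.74), O7-H3 is 1.00 Å long (0.74), S3-H3 is 2.07 Å long (0.15).

The point at 74% of that stretch is not the path's end: its energy stands 13.6 kcal/mol above the minimum at the product end of the path. The step comes out with a -30.9 kcal/mol reaction energy at B3LYP-D3(BJ)/def2-SVP in the gas phase, in electronic energy, between the minima at the two ends of the path.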